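Look at what sits on the reacting atoms in this reaction: `CO[C:7](C(=[OH+])/[CH:9]=[CH:2]/C(C)(C)C)=[CH2:6]>>CO[C+:7]1C(O)=[CH:9][C@@H:2](C(C)(C)C)[CH2:6]1`. The step drawn here, read from left to right, is a Nazarov cyclisation. Start on the left, with the reactant. What does C7 carry? It carries a methoxy group, and a double bond joins it to C6, a methylene end with two hydrogens. What does C2 carry? It carries one hydrogen and a tert-butyl group, and a double bond joins it to C9, which bears one hydrogen. Now look between them: C7 and C9 are both attached to one and the same unlabelled carbon. That central carbon has a double bond to an oxygen, and the oxygen bears a hydrogen and the formal positive charge, so you are looking at a protonated ketone with a carbon-carbon double bond on each side. Walk along the chain and you meet C6, C7, the central carbon, C9 and C2: five carbon atoms, with C6 and C2 at the two ends.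

Which bonds change? The new bond is C6-C2, and it joins those two ends. C6-C7 drops to a single bond. C9-C2 drops to a single bond.

What is new on the right? The product has a ring of five carbon atoms. C2 now bears C6, its hydrogen and the tert-butyl group, and it is a stereocentre as drawn. C7 bears the methoxy group and the formal positive charge. The central carbon bears a neutral hydroxyl group and has a new double bond to C9.

Electronic energies in the gas phase, barriers from the reactant at its lowest located minimum; both levels on geometries from B3LYP-D3(BJ)/def2-SVP. From B3LYP/def2-SVP to B3LYP-D3(BJ)/def2-SVP this step's barrier goes from 25.2 kcal/mol to 22.5 kcal/mol: by -2.7 kcal/mol. In its class, 133 steps computed alike, the same change comes to -1.4 kcal/mol in the median and to between -2.2 kcal/mol and -0.6 kcal/mol in eight of ten: this step lies under the lower end of that span. Add the class's median to a barrier at B3LYP/def2-SVP: in eight of ten or more of these steps the sum lay within 0.8 kcal/mol of the barrier at B3LYP-D3(BJ)/def2-SVP; on a next step of the class allow for as much. This step's own sum, 23.8 kcal/mol, misses its barrier at B3LYP-D3(BJ)/def2-SVP by 1.3 kcal/mol: more than the allowance; taken as it is, the barrier at B3LYP/def2-SVP misses that at B3LYP-D3(BJ)/def2-SVP by 2.7 kcal/mol; this step is itself among the 133 steps counted.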